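Here is the reaction, `C#[C:6][C:5](N)=O.C[CH:4]=[CH2:7]>>C#[C:6][CH2:7][CH:4](C)[C:5](N)=O`, and you begin with the groups on and next to the reacting atoms. Sorted by what happens to the bonds, this step stands with steps that start from two molecules, from a public data set, recomputed at one level, in which likewise two carbon-carbon bonds form, a carbon-carbon bond breaks and a carbon-carbon double bond becomes a single bond. For the class it counts which bonds change and which of them share an atom, nothing else in the molecules; no member has more than 10 non-hydrogen atoms. What are the two molecules? One is `C#[C:6][C:5](N)=O`, propiolamide. Its C5 is a carbonyl carbon that carries the amide nitrogen, and C5 is bonded to C6, an inner alkyne carbon, triple-bonded to a terminal carbon with one hydrogen. The other is `[CH2:7]=[CH:4]C`, propene. Its C4 carries a methyl group and one hydrogen, and C7 is the methylene end of the double bond. Which bonds change? C5-C6, the single bond between the carbonyl carbon and the alkyne, breaks. C4-C5 forms, joining the carbonyl carbon to the alkene carbon with the methyl group. C7-C6 forms, joining the methylene end to the alkyne. C4-C7 drops to a single bond. What shape do the reacting atoms take? At the saddle point C4, C5, C6 and C7 form a ring of four atoms. In the product, `C#[C:6][CH2:7][CH:4](C)[C:5](N)=O`, C4 bears the amide carbonyl beside its methyl group and one hydrogen, and C7 is a methylene carbon that bears the alkyne. Measured from the separated molecules, the two barriers share one level, B3LYP-D3(BJ)/def2-SVP in the gas phase, which also gave geometries and harmonic frequencies; in this class two molecules meet at the saddle point. At absolute zero the vibrations still hold energy, the zero-point energy; its change up to the saddle point corrects the electronic barrier. This step's barrier goes from 72.7 kcal/mol in electronic energy to 73.2 kcal/mol with zero-point energy: by +0.5 kcal/mol. Over 186 counted steps of the class: a median correction of +0.9 kcal/mol, +0.1 kcal/mol to +1.5 kcal/mol for four in five; this step's correction lies inside that range. A margin of 0.8 kcal/mol around the electronic barrier plus 0.9 kcal/mol took in at least four in five of these steps: keep it for a further step. On this step the rule predicts 73.6 kcal/mol, the calculation finds 73.2 kcal/mol, 0.4 kcal/mol away, inside the margin.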